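Start with what sits on the reacting atoms, and keep the drawing in front of you: `CC[C:3](/[CH:1]=[N:4]/c1ccccc1Cl)=[N+:8]=[N-:2]>>CC[c:3]1[cH:1][n:4](-c2ccccc2Cl)[n:2][n:8]1`. C3 carries an ethyl group and is joined to C1 and to the diazo unit, with N8 in the middle and N2 at its end. C1 carries one hydrogen and a double bond to N4. N4 carries an ortho-chlorophenyl group. What has to happen here?

As drawn, from left to right, this step is a ring closure of an alpha-diazoimine to a 1,2,3-triazole. The product holds a five-membered ring. The new bond is N4-N2, and it joins the end of the diazo unit to the imine nitrogen.

How high should the climb be? The forecaster reasoned that the atoms of the chain are already held in a conjugated line. It judged the closure geometrically easy. The ethyl group and the ortho-chlorophenyl group should change the picture only slightly. And where should the step lead? The forecaster argued that a diazo group is a high-energy function. It reasoned that an aromatic ring and a new bond are gained and that no bond is sacrificed. The reaction energy should therefore be negative.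

Now for the calculation. Keep one convention in mind: energies are given in electronic energy at ωB97M-V/def2-TZVP//B3LYP-D3(BJ)/def2-SVP in the gas phase and a barrier is counted from the minimum at the reactant end of the path, unless something else is named. The ring closure faces an 8.9 kcal/mol barrier in electronic energy above the minimum at the reactant end of the path at ωB97M-V/def2-TZVP//B3LYP-D3(BJ)/def2-SVP in the gas phase. On the height of that climb: the blind forecast of 13.0 kcal/mol for the barrier in electronic energy above the minimum at the reactant end of the path at ωB97M-V/def2-TZVP//B3LYP-D3(BJ)/def2-SVP in the gas phase was 4.1 kcal/mol too high.

What happens when you leave the bare electronic energy behind? Zero-point energy is the vibrational energy that a molecule keeps even at absolute zero. Include it and you arrive at an 8.6 kcal/mol barrier in electronic energy with zero-point energy above the minimum at the reactant end of the path at ωB97M-V/def2-TZVP//B3LYP-D3(BJ)/def2-SVP in the gas phase. Enthalpy comes next, with an 8.1 kcal/mol barrier in enthalpy above the minimum at the reactant end of the path at ωB97M-V/def2-TZVP//B3LYP-D3(BJ)/def2-SVP in the gas phase. Now take free energy: the harmonic treatment gives a 9.4 kcal/mol barrier in free energy (harmonic, 1 atm) above the minimum at the reactant end of the path at ωB97M-V/def2-TZVP//B3LYP-D3(BJ)/def2-SVP in the gas phase. Pass to the other standard state and you read a 9.4 kcal/mol barrier in free energy (harmonic, 1 M) above the minimum at the reactant end of the path at ωB97M-V/def2-TZVP//B3LYP-D3(BJ)/def2-SVP in the gas phase. With the low modes treated after Grimme, you meet a 9.3 kcal/mol barrier in free energy (low modes after Grimme, 1 atm) above the minimum at the reactant end of the path at ωB97M-V/def2-TZVP//B3LYP-D3(BJ)/def2-SVP in the gas phase. The same treatment at the other standard state brings you to a 9.3 kcal/mol barrier in free energy (low modes after Grimme, 1 M) above the minimum at the reactant end of the path at ωB97M-V/def2-TZVP//B3LYP-D3(BJ)/def2-SVP in the gas phase.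

And at the level used for the geometries? The barrier, counted from the minimum at the reactant end of the path, moves by 0.5 kcal/mol when free energy (harmonic, 1 atm) takes the place of electronic energy at B3LYP-D3(BJ)/def2-SVP in the gas phase: the two values count as about the same.

Where does the step end? The geometry method reports a -19.4 kcal/mol reaction energy in electronic energy between the minima at the two ends of the path at B3LYP-D3(BJ)/def2-SVP in the gas phase. The ring closure ends with a -24.3 kcal/mol reaction energy in electronic energy between the minima at the two ends of the path at ωB97M-V/def2-TZVP//B3LYP-D3(BJ)/def2-SVP in the gas phase. The blind forecast of -42.0 kcal/mol for the reaction energy in electronic energy between the minima at the two ends of the path at ωB97M-V/def2-TZVP//B3LYP-D3(BJ)/def2-SVP in the gas phase was 17.7 kcal/mol too low.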